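The step `[H]/N=[C:7](\[NH-:4])[N@+:8](C)(N)[CH:2]=C>>[H]/N=[C:7](\[NH:4][CH:2]=C)[N:8](C)N` starts from a carbon, C7, that carries three nitrogen atoms: an imine nitrogen with its hydrogen, joined to C7 by a double bond, the anionic nitrogen N4, and the cationic nitrogen N8. Steps of two public data sets, computed anew, with the same pattern of forming, breaking and order-changing bonds between the same elements make up its class. N4 bears one hydrogen and a formal negative charge, and its one other neighbour is C7. N8 bears a formal positive charge and four substituents: C7, a methyl group, an amino group and the vinyl carbon C2; the drawing marks it as a stereocentre. C2 bears one hydrogen and has a double bond to a terminal methylene carbon, and its single bond to N8 links the vinyl group to the rest of the molecule. The two formal charges sit on N4 and N8, two of the three nitrogen atoms on C7, and the molecule as a whole is neutral. Two bonds change as drawn: N8-C2 breaks and N4-C2 forms, in the same step, and the vinyl group passes from N8 to N4 through its carbon C2. The double bond of the vinyl group stays in place in the drawing, and so does the double bond between C7 and the imine nitrogen. N4-C7 and N8-C7 are drawn as single bonds on both sides of the arrow. At the saddle point the reacting atoms N4, C7, N8 and C2 form a ring of four atoms. New in the product is the N4-C2 bond: N4 bears hydrogen, C7 and the vinyl group, N8 bears C7, the methyl group and the amino group, and neither carries a formal charge. Both barriers are electronic energies in the gas phase, counted from the minimum at the reactant end of the path, on geometries from B3LYP-D3(BJ)/def2-SVP. At M06-2X/def2-TZVP this step's barrier is 29.5 kcal/mol, at ωB97M-V/def2-TZVP 28.7 kcal/mol: a move by -0.8 kcal/mol. In its class, 59 steps computed alike, the same change comes to -0.1 kcal/mol in the median and to between -1.8 kcal/mol and +0.6 kcal/mol in eight of ten: this step lies inside that span. Between M06-2X/def2-TZVP and ωB97M-V/def2-TZVP the class's median move is small, -0.1 kcal/mol: on a next step of this class computed alike it is the allowance that counts: 1.7 kcal/mol around the barrier at M06-2X/def2-TZVP with the median added, as in eight of ten or more of these steps. For this step the sum is 29.4 kcal/mol and the barrier at ωB97M-V/def2-TZVP 28.7 kcal/mol: 0.7 kcal/mol apart, within the allowance; taken as it is, the barrier at M06-2X/def2-TZVP misses that at ωB97M-V/def2-TZVP by 0.8 kcal/mol; this step is one of the 59 steps counted.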